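Let us start with what stands on the board. On the left is the alkyne `C[C:6]#[C:2]C`: C2 and C6 are joined by the triple bond, and each carries one methyl group, so the two carbons bear the same substituent. Its partner is `COC(OC)[S:9][OH:8]`, where S9 carries O8 on one side and, on the other, a carbon with two methoxy groups and one hydrogen. H8 stands on O8. The whole step, with labels on the atoms that react, is `C[C:6]#[C:2]C.COC(OC)[S:9][OH:8]>>COC(OC)[S@@:9](/[C:2](C)=[CH:6]/C)=[O:8]`. The step drawn here, read from left to right, is a syn addition of a sulfenic acid to an alkyne over five centres, giving the vinyl sulfoxide.

Now we read the bonds off the two sides. C6-H8 forms, C2-S9 forms, and O8-H8 breaks. On the right, C2 carries its methyl group and S9, C6 carries its methyl group and the former H8, and a double bond is drawn between C6 and C2. O8 stays on S9, with a double bond drawn between those two atoms. The methyl and methoxy groups stay where they are drawn. Five atoms take part in the changes: C6, C2, S9, O8 and H8.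

Two conventions go on the board next. Unless something else is named, barriers are counted from the complex of the two partners and given in electronic energy, in the gas phase, at B3LYP-D3(BJ)/def2-SVP. Also, by bond order is meant the Wiberg bond order in the IAO basis.

Along the path from the reactant end, we look at C6-H8, C2-S9 and O8-H8: the point at 24% of the stretch of the path in which the bonds change has an electronic energy at B3LYP-D3(BJ)/def2-SVP in the gas phase of 17.6 kcal/mol above the complex of the two partners, with 1.74 Å for C6-H8 (bond order 0.14), 2.56 Å for C2-S9 (0.16), 1.01 Å for O8-H8 (0.72). H8 is the atom to watch, with O8 on one side and C6 on the other.

Where does the transition state lie? The transition state comes at 43% of the stretch of the path in which the bonds change. And how far have the bonds come by that point? The three forming and breaking bonds have made 42% of their change in bond order at the transition state, on average: by that measure (under 40% early, over 60% late) it is central; where it lies on the way, in per cent of the stretch, is another measure. How high does it stand? The summit carries a 22.5 kcal/mol barrier in electronic energy above the complex of the two partners at B3LYP-D3(BJ)/def2-SVP in the gas phase, and beside it stands a 25.3 kcal/mol barrier in electronic energy above the complex of the two partners at ωB97M-V/def2-TZVP//B3LYP-D3(BJ)/def2-SVP in the gas phase.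

Do the two bonds to H8 change in concert, or one after the other? Along the path O8-H8 and C6-H8 change together. And at the transition state itself, how do O8-H8 and C6-H8 stand? At the transition state, O8-H8 and C6-H8 are about equally far along. By what part of the stretch have these two made half of their change? C6-H8 has made half of its change by 44% of the stretch of the path in which the bonds change, and O8-H8 has made half of its change by 44% of that stretch. And what of C2-S9? C2-S9 has made half of its change by 46% of that stretch.

We turn to C6-H8, C2-S9 and O8-H8 once more: the point at 98% of the stretch of the path in which the bonds change has an electronic energy at B3LYP-D3(BJ)/def2-SVP in the gas phase of 3.6 kcal/mol below the complex of the two partners, with 1.10 Å for C6-H8 (bond order 0.86), 1.91 Å for C2-S9 (0.80), 1.88 Å for O8-H8 (0.06). The path goes on beyond the point at 98% of that stretch: the energy there is still 6.9 kcal/mol above the minimum at the product end of the path. The calculation gives a reaction energy of -10.5 kcal/mol in electronic energy between the minima at the two ends of the path at B3LYP-D3(BJ)/def2-SVP in the gas phase.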